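`C[C:1]1=[CH:6][NH:9]C(N)NC1=O`

Which bonds change in the ring of three atoms, N9, C1 and C6, at the saddle point of this step, and how high is its barrier? The step as drawn is `C[C:1]1=[CH:6][NH:9]C(N)NC1=O>>C[C@:1]12C(=O)N[C@@H](N)[N@H+:9]1[CH-:6]2`. A carbon-nitrogen bond forms and a carbon-carbon double bond becomes a single bond: this pattern the step shares with the other members of its class, steps that start from one molecule, all from a public data set, all recomputed at one level. Membership goes by the changing bonds and by which of them share an atom, not by what else the molecule bears; the largest member has 10 non-hydrogen atoms.

The reactant, `C[C:1]1=[CH:6][NH:9]C(N)NC1=O`, holds one six-membered ring, which runs in sequence through C1, C6, N9, a carbon bearing an amino group and one hydrogen, another ring nitrogen bearing one hydrogen, and a carbonyl carbon joined back to C1. C1 bears the methyl group and shares the drawn double bond with C6, which bears one hydrogen. N9 bears one hydrogen and is bonded to C6 and to the carbon with the amino group. C6 stands between C1 and N9, and these two atoms have no bond to each other in the reactant.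

In the product, `C[C@:1]12C(=O)N[C@@H](N)[N@H+:9]1[CH-:6]2`, N9-C1 forms across the old ring, and C1-C6 drops to a single bond. The new bond closes a five-membered ring of C1, the carbonyl carbon, the other ring nitrogen, the carbon with the amino group and N9, and C1, C6 and N9 are now all bonded to one another. C1 bears four non-hydrogen neighbours and no hydrogen. N9 keeps its hydrogen and carries a formal positive charge, while C6 keeps its hydrogen and carries a formal negative charge.

One level throughout, B3LYP-D3(BJ)/def2-SVP, geometries and harmonic frequencies included; 298.15 K, an ideal gas at 1 atm; in this class one molecule passes through the saddle point; each barrier is taken from the minimum at the reactant end of the path. A free energy of activation holds more than the electronic barrier: the changes in zero-point energy and thermal enthalpy, and the entropy change times minus the temperature. For this step the calculation gives 80.9 kcal/mol in electronic energy and 79.1 kcal/mol in free energy: its correction is -1.8 kcal/mol. Among 77 steps of this class the correction runs from -2.6 kcal/mol to 0.0 kcal/mol in four cases of five, with -1.3 kcal/mol as its median; the step told here lies inside that range. On a further step of the class take 1.3 kcal/mol off the electronic barrier and keep a margin of 1.3 kcal/mol: that held in at least four of five counted steps. For this step the median correction gives 79.6 kcal/mol, the computed barrier 79.1 kcal/mol: a gap of 0.5 kcal/mol, inside the margin.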